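`C[B-:1](C)([CH2:7][CH:3]=[CH2:5])[N+:4](C)=[CH2:2]`

Two methyl groups and an allyl chain sit on B1, and its neighbour N4 bears one methyl group and a double bond to the methylene carbon C2, as drawn in `C[B-:1](C)([CH2:7][CH:3]=[CH2:5])[N+:4](C)=[CH2:2]>>C[B:1](C)[N:4](C)[CH2:2][CH2:5][CH:3]=[CH2:7]`. As drawn, from left to right, this step is a transfer of the allyl group from boron to the imine carbon within the adduct of an allylborane with an imine, over a ring of six, giving an aminoborane.

Which atoms of the allyl chain take part? C7 is the methylene carbon bonded to boron, C3 is the middle carbon with one hydrogen, and C5 is the terminal methylene carbon, double-bonded to C3. In the adduct, B1 carries the negative formal charge and N4 the positive one.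

Which bonds change? C5-C2 forms and C7-B1 breaks. C3-C7 rises to a double bond, while C5-C3 and N4-C2 each drop to a single bond.

What is new in the product? It is drawn without formal charges: B1 is left with its two methyl groups and N4, and C2 bears the three-carbon chain through C5.

Both barriers are electronic energies in the gas phase, counted from the reactant at its lowest located minimum, on geometries from B3LYP-D3(BJ)/def2-SVP.

This step's barrier is 3.8 kcal/mol at B3LYP-D3(BJ)/def2-SVP and 4.9 kcal/mol at B3LYP-D3(BJ)/def2-TZVP: it moves by +1.1 kcal/mol. The moves of 192 steps computed alike in its class have the median +1.4 kcal/mol; eight of ten are found in the span from +1.0 kcal/mol to +1.9 kcal/mol: this step lies inside that span. Take the barrier at B3LYP-D3(BJ)/def2-SVP of a next step computed alike and add the median of its class; the barrier at B3LYP-D3(BJ)/def2-TZVP should lie within 0.5 kcal/mol of that: eight of ten or more of the steps counted came within the allowance. By themselves this step's two barriers differ by 1.1 kcal/mol; the sum with the median, 5.2 kcal/mol, is 0.3 kcal/mol off, within the allowance. This step is one of the 192 steps counted.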